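I start with the drawing: `CC(C)C[C@@H:9]1[CH:5]=[CH:2][CH2:1][S@:7](=O)[O:8]1>>CC(C)C/[CH:9]=[CH:5]\[CH:2]=[CH2:1].O=[S:7]=[O:8]`. C9 carries the isobutyl group and is bonded to the ring oxygen O8 and to C5. C1 is a methylene carbon, bonded to S7 and to C2. C5 and C2 share the ring double bond. S7 carries a second oxygen outside the ring. So the ring holds six atoms: C9, C5, C2, C1, S7 and O8.

As drawn, from left to right, this step is a retro-hetero-Diels-Alder loss of sulfur dioxide from a sultine to a diene.

What has to change? Two bonds break, C1-S7 and C9-O8. C5-C9 rises to a double bond. C1-C2 rises to a double bond. C2-C5 drops to a single bond. O8-S7 rises to a double bond, which leaves sulfur dioxide beside the diene.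

For progress along the way I settle terms: charges are IAO charges and bond orders are Wiberg bond orders in the IAO basis, at B3LYP-D3(BJ)/def2-SVP.

The forecaster reasoned that a conjugated diene and a very stable small molecule would drive the step. It reasoned that this pull should keep the barrier within reach. The forecaster thought that the sulfur end carried the weaker and more polarizable bond. The forecaster expected both bonds to be stretched at the transition state. It expected C1-S7 to have lost a larger fraction of its bond order than C9-O8.

Now the structures themselves. The reactant end has C1-S7 at 1.89 Å at the reactant end of the path and C9-O8 at 1.45 Å. At the transition state the calculation has C1-S7 at 2.33 Å and C9-O8 at 1.98 Å at the transition state. For the sulfur end, the forecast of 2.45 Å for C1-S7 came out 0.12 Å too long, which counts as a hit. The forecast of 2.05 Å for C9-O8 came out 0.07 Å too long, which counts as a hit.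

How far has each bond come? C1-S7 has covered 54% of the way to its product bond order, and C9-O8 has covered 58% of the way to its product bond order. The bond order of C1-S7 at the transition state, 0.40, and that of C9-O8, 0.38, are about the same. On the question of sequence, the blind forecast that C1-S7 would be further along than C9-O8 at the transition state stays open: the calculation does not settle it.

What of the rest of the ring? At the transition state it has a bond order of 1.40 for C1-C2 at the transition state, a bond order of 1.35 for C5-C9 and a bond order of 1.47 for C2-C5.

Which atom takes up charge? I read the ring oxygen. O8 shows a charge of -0.57 e on O8 at the reactant end of the path, and then a charge of -0.68 e on O8 at the transition state.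

Does the whole change run as one event? The path runs in one stage, and along the path C9-O8 and C1-S7 change together. Where on the way does the saddle lie? The transition state is central.

Now the height of the climb. What follows is electronic energy at ωB97X-D/def2-TZVP on geometries from B3LYP-D3(BJ)/def2-SVP in the gas phase wherever nothing else is named, with each barrier counted from the minimum at the reactant end of the path. This step's numbers are for its exo transition state. In the calculation, with the saddle point and the minima on both sides kept as optimised at B3LYP-D3(BJ)/def2-SVP, the barrier in electronic energy above the minimum at the reactant end of the path in the gas phase comes to 19.7 kcal/mol at B3LYP-D3(BJ)/def2-SVP, 28.3 kcal/mol at M06-2X/6-311+G(d,p), 29.7 kcal/mol at M06-2X/6-31G(d), 26.6 kcal/mol at M06-2X/def2-TZVP and 25.2 kcal/mol at ωB97X-D/def2-TZVP. The blind forecast of 27.0 kcal/mol for the barrier in electronic energy above the minimum at the reactant end of the path at ωB97X-D/def2-TZVP//B3LYP-D3(BJ)/def2-SVP in the gas phase came out 1.8 kcal/mol too high, which counts as a hit.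

Where does the step end? The step closes with a 3.4 kcal/mol reaction energy in electronic energy between the minima at the two ends of the path at ωB97X-D/def2-TZVP//B3LYP-D3(BJ)/def2-SVP in the gas phase.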